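`CC(C)(C)[NH2+:8][BH3-:4].C[CH:9]=[O:2]>>CC(C)(C)[NH:8][BH2:4].C[CH2:9][OH:2]`

`CC(C)(C)[NH2+:8][BH3-:4].[CH2:9]=[O:2]>>CC(C)(C)[NH:8][BH2:4].[CH3:9][OH:2]`

The pair shown is made of two reactions of a single class: from left to right as drawn, a transfer of two hydrogens from an amine borane to a carbonyl group each time.

Same in both reactions: the left-hand side holds the amine borane `[BH3-:4][NH2+:8]C(C)(C)C`, with a positive formal charge on N8 and a negative one on B4, and the right-hand side holds `[BH2:4][NH:8]C(C)(C)C`, where N8 and B4 carry no formal charge. The other molecule is what differs. The methyl member has acetaldehyde `C[CH:9]=[O:2]` on the left and ethanol `C[CH2:9][OH:2]` on the right; the hydrogen member has formaldehyde `[CH2:9]=[O:2]` on the left and methanol `[CH3:9][OH:2]` on the right. For both, the right-hand side has two bonds that the left-hand side has not, H8-O2 and H4-C9, and two are gone, H8-N8 and B4-H4. C9-O2 drops to a single bond. The one changed group stands on C9, an atom whose bonds change, on each side: a methyl group in the methyl member, a hydrogen in the hydrogen member.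

Either member's reaction energy is a difference between the separate, relaxed molecules of the two sides: right-hand side less left-hand side; the same structures, optimised at B3LYP-D3(BJ)/def2-SVP, are used for both kinds of energy, and the harmonic frequencies come from that level; what is compared throughout is the reaction energy at B3LYP-D3(BJ)/def2-SVP in the gas phase; lower means more negative or less positive, and a lower member is named only where the two differ by more than 1.0 kcal/mol; in the free energies the temperature is 298.15 K and each molecule is an ideal gas at 1 atm.

For the reaction energy in electronic energy the calculation returns -18.9 kcal/mol for the methyl member and -24.5 kcal/mol for the hydrogen member: a difference of 5.6 kcal/mol, and the hydrogen member lies lower.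

In free energy the reaction energy of the methyl member is -16.5 kcal/mol and that of the hydrogen member -23.1 kcal/mol; the two differ by 6.6 kcal/mol, with the hydrogen member the lower.

Subtracting the methyl member's reaction energy from the hydrogen member's gives the energy of a formal exchange: the hydrogen member's reaction forwards, the methyl member's backwards.

From electronic energy to free energy, +2.4 kcal/mol is the shift of the methyl member's reaction energy and +1.4 kcal/mol that of the hydrogen member's; the difference reads -5.6 kcal/mol in electronic energy and -6.6 kcal/mol in free energy and so changes by 1.0 kcal/mol.

The count for this class covers 271 pairs built from 249 reactions: the median shift of a reaction energy is 2.0 kcal/mol in size, the median change of a difference 0.4 kcal/mol; eight in ten differences change by 0.8 kcal/mol or less; 198 pairs can be ranked in electronic energy, and in free energy the ranking is unchanged in 184, reversed in none and lost, as too close, in 14; that count includes this pair.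

Given a further pair from this class, take the difference in free energy to be its value in electronic energy: within 0.8 kcal/mol of that value eight times out of ten; in 184 of the 198 ranked pairs the lower member stays the same; the 0.4 kcal/mol of a difference compares with 2.0 kcal/mol for a reaction energy on its own: at least double; the 0.8 kcal/mol reflects how the differences scatter, not how accurate the harmonic treatment is.

For this pair the rule is off by 1.0 kcal/mol, a miss outside the 0.8 kcal/mol that covers eight pairs in ten; the ranking is the same both times: the hydrogen member lies lower in electronic energy and in free energy.

How often such an estimate holds was counted on some computed cases of the class; for further cases it may hold less often.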